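`CO[C:4](=[CH2:9])[CH2:7][O:2][C:5]#[N:8]>>CO[C:4]([CH2:9][N:8]=[C:5]=[O:2])=[CH2:7]`

`C[Si](C)(C)[C:4](=[CH2:9])[CH2:7][O:2][C:5]#[N:8]>>C[Si](C)(C)[C:4]([CH2:9][N:8]=[C:5]=[O:2])=[CH2:7]`

Each of the two reactions drawn here, read from left to right, is a [3,3]-sigmatropic rearrangement of an allylic cyanate or thiocyanate to an isocyanate or isothiocyanate.

The single change between the two structures is the group on C4: a methoxy group in the methoxy member, bound through its oxygen, and a trimethylsilyl group in the trimethylsilyl member, bound through its silicon. Each starting molecule is an allylic cyanate. C9 is the methylene end of the alkene and C4 its inner carbon. C4 also carries the methylene carbon C7, and C7 carries the cyanate oxygen O2. O2 is joined to C5, the carbon of the cyano group, and C5 ends in the nitrogen N8. In both reactions N8-C9 forms and O2-C7 breaks. C4-C9 drops to a single bond, and C7-C4 rises to a double bond. C5-O2 rises to a double bond, and the triple bond N8-C5 becomes a double bond. The reacting atoms O2, C5, N8, C9, C4 and C7 form a ring of six atoms at the transition state. The changed group sits on C4, which neither gains nor loses a neighbour. C4 is next to C7, which loses its bond to oxygen, and next to C9, which gains its bond to nitrogen. The products are allylic isocyanates: N8 sits on C9, C5 stands between N8 and O2, and the group stays on C4, now at the double bond to C7.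

Two barriers that lie 1.0 kcal/mol or less apart count as too close to call; no structure is optimised anew for the other kind of energy: geometries and harmonic frequencies are those of B3LYP-D3(BJ)/def2-SVP; every barrier below is computed at B3LYP-D3(BJ)/def2-SVP in the gas phase; either member's barrier starts from the reactant at its lowest located minimum; a zero-point-corrected energy holds the electronic energy and the zero-point energy of the harmonic vibrations.

In electronic energy, the methoxy member has a barrier of 19.0 kcal/mol and the trimethylsilyl member one of 15.2 kcal/mol: the trimethylsilyl member has the lower barrier, by 3.8 kcal/mol.

In the zero-point-corrected energy the barrier is 17.4 kcal/mol for the methoxy member and 13.9 kcal/mol for the trimethylsilyl member; between the two lies a gap of 3.5 kcal/mol, the trimethylsilyl member being the lower.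

The methoxy member's barrier moves by -1.6 kcal/mol from electronic energy to the zero-point-corrected energy, the trimethylsilyl member's by -1.3 kcal/mol; the trimethylsilyl member's barrier less the methoxy member's makes a gap of -3.8 kcal/mol before the change and of -3.5 kcal/mol after, a move of 0.3 kcal/mol.

Over 206 counted pairs, made of 148 reactions of this class, a single barrier moves by a median of 1.1 kcal/mol, the gap of a pair by a median of 0.2 kcal/mol, signs left aside; eight of ten gaps stay within 0.3 kcal/mol; among the 141 pairs with a called gap in electronic energy the order is the same in the zero-point-corrected energy for 138, the other way round for none and too close to call for 3; this pair is one of those counted.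

When a further pair of the class is taken up, the gap in the zero-point-corrected energy is usually found within 0.3 kcal/mol of the gap in electronic energy; the barriers themselves move at least twice as far: 1.1 kcal/mol in the median against 0.2 kcal/mol; what is counted is what the change of the kind of energy does to a pair's gap, not the error of the harmonic treatment.

This pair's gap moves by 0.3 kcal/mol, within the allowance of 0.3 kcal/mol; the pair's order holds: the trimethylsilyl member has the lower barrier in electronic energy and in the zero-point-corrected energy.

How often such an estimate holds was counted on some computed cases of the class; for further cases it may hold less often.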